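Which bonds have to be made and which broken, atom label by atom label, can be read straight off the drawn reaction: `C[Se@@:2](=[O:8])[CH2:4][CH2:5]c1ncco1>>C[Se:2][OH:8].c1coc([CH:5]=[CH2:4])n1`. As drawn, from left to right, this step is a selenoxide syn elimination. One bond forms, H5-O8, and two break, H5-C5 and C4-Se2. Two other bonds change their order: C5-C4 rises to a double bond and Se2-O8 drops to a single bond.

The starting material is the selenoxide `C[Se@@:2](=[O:8])[CH2:4][CH2:5]c1ncco1`. Se2 carries three groups: a methyl group, the double-bonded oxygen O8 and the carbon C4. The drawing gives Se2 a defined configuration. C4 is a methylene carbon, joined to Se2 on one side and to C5 on the other. C5 is also a methylene carbon, and one of its two hydrogens is the named H5. The remaining substituent on C5 is an oxazole ring, a five-membered ring attached through the carbon that stands between the ring nitrogen and the ring oxygen. The ring carries no other substituent, and none of its bonds is on the list of changes. The methyl group stays on Se2.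

H5 passes from C5 to O8 within the one molecule, and the drawing holds no outside acid or base. At the saddle point the reacting atoms Se2, O8, H5, C5 and C4 form a ring of five atoms.

One molecule gives two. In `C[Se:2][OH:8]` selenium bears the methyl group and a hydroxyl group made of O8 and the former H5. In `[CH2:4]=[CH:5]c1ncco1` the new double bond C5-C4 ends in a methylene carbon, C4, and C5 bears the oxazole ring and one hydrogen.

The geometries come from B3LYP-D3(BJ)/def2-SVP; the barriers, electronic energies in the gas phase, count from the reactant at its lowest located minimum. At B3LYP/def2-SVP this step's barrier is 14.5 kcal/mol, at B3LYP-D3(BJ)/def2-SVP 15.3 kcal/mol: a move by +0.8 kcal/mol. The class's own record, 62 steps computed alike: a median move of +0.7 kcal/mol, eight of ten from +0.1 kcal/mol to +1.1 kcal/mol: this step lies inside that span. A next step of this class computed alike: its barrier at B3LYP/def2-SVP plus the class's median, give or take 0.6 kcal/mol, is what to expect at B3LYP-D3(BJ)/def2-SVP: it held in eight of ten or more of these steps. This step's own sum, 15.2 kcal/mol, misses its barrier at B3LYP-D3(BJ)/def2-SVP by 0.1 kcal/mol: within the allowance; without the median added the miss is 0.8 kcal/mol; this step is one of the 62 steps counted.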